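`COCc1ccc(-[c:4]2[n:3][n:8][n:6](C)[n:5]2)cc1`

Two groups sit on the reacting atoms of this tetrazole: a benzene ring on C4 and a methyl group on N6. The benzene ring carries a methoxymethyl group at the position opposite C4. The step as drawn is `COCc1ccc(-[c:4]2[n:3][n:8][n:6](C)[n:5]2)cc1>>COCc1ccc([C:4]#[N+:5][N-:6]C)cc1.[N:3]#[N:8]`.

The step drawn here, read from left to right, is a loss of dinitrogen from a 2-substituted tetrazole to a nitrile imine.

On the left stands one molecule, `COCc1ccc(-[c:4]2[n:3][n:8][n:6](C)[n:5]2)cc1`, with a five-membered ring of one carbon and four nitrogens; going round from the carbon, the ring atoms are C4, N3, N8, N6 and N5. The tetrazole is drawn with no formal charges. On the right stand two molecules. One is the nitrile imine `C[N-:6][N+:5]#[C:4]c1ccc(COC)cc1`, an open chain in which N5 stands between C4 and N6. The drawing puts a formal plus charge on N5 and a formal minus charge on N6. The other is dinitrogen, `[N:3]#[N:8]`, made up of N3 and N8.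

Two bonds break: C4-N3 and N6-N8. These are the two ring bonds that tie N3 and N8 to the rest of the ring, and with them gone the ring is open. No pair of labelled atoms that stood apart on the left is joined on the right. C4-N5 is drawn as a triple bond in the nitrile imine, and N3-N8 is drawn as a triple bond in dinitrogen.

One set of geometries, optimised at B3LYP-D3(BJ)/def2-SVP, serves both levels; all energies are electronic energies in the gas phase; a reaction energy is the difference between the separate, relaxed molecules of the two sides. The reaction energy of this step is 25.3 kcal/mol at M06-2X/def2-TZVP, 28.5 kcal/mol at ωB97M-V/def2-TZVP; that is a shift of +3.2 kcal/mol. For this class (274 counted steps), the median shift is +3.6 kcal/mol, with eight of ten between +3.0 kcal/mol and +5.4 kcal/mol; this step is among those counted and lies inside that span. For a further step in this class, add 3.6 kcal/mol to its reaction energy at M06-2X/def2-TZVP to estimate the one at ωB97M-V/def2-TZVP, allowing 1.8 kcal/mol, that span's farthest reach from its median; it is the shift's spread that the margin measures: how near either level comes to the true value is another matter. On this step: 25.3 kcal/mol plus 3.6 kcal/mol gives 28.9 kcal/mol; the value computed at ωB97M-V/def2-TZVP is 28.5 kcal/mol, 0.4 kcal/mol away, inside the margin.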